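Let us begin where the forecaster began, with the two structures on our board: `C[C@@H:8]([CH:5]=[CH2:3])[CH2:2][C:1](C(F)(F)F)=[CH2:7]>>C/[CH:8]=[CH:5]\[CH2:3][CH2:7][C:1](C(F)(F)F)=[CH2:2]`. The forecaster reasoned that six carbons would share one cyclic array of electrons.

We can trace that array with the labels. In the reactant, C3 is doubly bonded to C5, C5 is joined to C8, C8 to C2, C2 to C1, and C1 is doubly bonded to C7. C8 carries the methyl group and C1 carries the trifluoromethyl group. C8-C2 breaks and C3-C7 forms. C5-C8 rises to a double bond and so does C2-C1, while C3-C5 and C1-C7 each drop to a single bond.

As drawn, from left to right, this step is a Cope rearrangement.

The path we follow here runs through a boat: at the saddle point, the six atoms of the ring lie roughly as in the boat form of cyclohexane, not as in its chair form.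

Now we go back to the forecaster's reasoning on the energy. The forecaster pictured the two allyl halves lying eclipsed over one another in that boat. It reasoned that repulsion between their central carbons, and the loss of the staggering that a chair would enjoy, should push the boat well above the chair. The methyl group on C8 should stabilize developing allylic radical character and slightly lower the barrier. The trifluoromethyl group on C1 might raise it somewhat by polarizing the alkene. The forecaster judged that these two effects would offset each other.

The forecaster expected both partial bonds to be long and similar. It reasoned that the methyl group should loosen the breaking bond, so C8-C2 should be slightly longer than C3-C7. The forecaster also mistook this rearrangement for a degenerate one, though its reactant and product are different constitutional isomers, and reasoned that it would be balanced, so the transition state should be central and neither early nor late.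

Now we turn to the calculation, starting with the energies. The level is ωB97M-V/def2-TZVP//B3LYP-D3(BJ)/def2-SVP in the gas phase, the energies are given in electronic energy and a barrier is counted from the reactant at its lowest located minimum, unless something else is named. Between the two ends of the step stands a reaction energy of -0.9 kcal/mol in electronic energy between the reactant and the product, each at its lowest located minimum at ωB97M-V/def2-TZVP//B3LYP-D3(BJ)/def2-SVP in the gas phase. For the climb to the boat saddle point, the calculation gives a barrier of 45.3 kcal/mol in electronic energy above the reactant at its lowest located minimum at ωB97M-V/def2-TZVP//B3LYP-D3(BJ)/def2-SVP in the gas phase. The blind forecast of 40.0 kcal/mol for the barrier in electronic energy above the reactant at its lowest located minimum at ωB97M-V/def2-TZVP//B3LYP-D3(BJ)/def2-SVP in the gas phase came out 5.3 kcal/mol too low.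

The structure at the top of that climb has a single imaginary frequency of 505i cm-1. What about the two bonds that carry the reaction? The optimised structure has a C3-C7 distance of 2.20 Å at the transition state, on the way to a C3-C7 distance of 1.55 Å at the product end of the path. The blind forecast of 2.05 Å for C3-C7 at the transition state came out 0.15 Å too short, which counts as a hit.

Now the bond that breaks, which stands at a C8-C2 distance of 1.56 Å at the reactant end of the path and then at a C8-C2 distance of 2.20 Å at the transition state. The forecast of 2.15 Å for C8-C2 came out 0.05 Å too short, which counts as a hit. In the motion across the saddle, of the stretching of the two forming and breaking bonds in the imaginary mode, C3-C7 makes up 51%.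

We want charges and bond orders next, and by bond order is meant the Wiberg bond order in the IAO basis, by charge the IAO charge, at B3LYP-D3(BJ)/def2-SVP. Along the path, C3 has -0.30 e on C3 at the reactant end of the path and then -0.27 e on C3 at the transition state. Its neighbour across the ring, C7, has -0.27 e on C7 at the reactant end of the path and then -0.26 e on C7 at the transition state.

Now we go round the ring at the saddle point. The two partial bonds show a C3-C7 bond order of 0.40 and a C8-C2 bond order of 0.41. One pair of the remaining ring bonds shows a C3-C5 bond order of 1.48 and a C1-C7 bond order of 1.44. The other pair shows a C5-C8 bond order of 1.43 and a C2-C1 bond order of 1.42.

How far has each partial bond come? C3-C7 stands at 41% of its change in bond order, and C8-C2 stands at 58% of its change in bond order. Over the pair, the two forming and breaking bonds have made 49% of their change in bond order on average, and the calculation puts a synchronicity of 0.83 at the transition state beside that. The blind forecast that the transition state would be central holds: the saddle point is central.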